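In the reaction drawn as `COCc1cccc[n:5]1.N#C[CH2:1][Br:3]>>COCc1cccc[n+:5]1[CH2:1]C#N.[Br-:3]`, the ring nitrogen N5 has a neighbouring ring carbon that carries a methoxymethyl group, and the methylene carbon C1 bears a cyano group and the bromine Br3. The bond N5-C1 forms and the bond C1-Br3 breaks. The drawn product has a positively charged ring nitrogen bonded to C1, with bromide as a separate anion.

As drawn, from left to right, this step is a Menshutkin-type alkylation of an azine at nitrogen by an alkyl halide.

The forecaster reasoned that the cyano group should make C1 electrophilic. It thought that the methoxymethyl group beside N5 would lower the nucleophilicity of that nitrogen a little. It also reasoned that a polar medium should stabilise the developing separation of charge. On balance the forecaster expected a barrier in the usual range for partners of this kind. The two bonds should change in concert through a single transition state, with no intermediate in between. The forecaster expected C1-Br3 to change earlier than N5-C1. It thought that bromide would be a good leaving group and that the cyano group would stabilise carbanionic character, so loosening toward Br3 should run ahead of bond making to N5, but the cyano part of this argument is mistaken, since early loosening builds cationic, not carbanionic, character at C1. The forecaster judged the transition state to be central.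

For the path itself, what follows is electronic energy at B3LYP-D3(BJ)/ma-def2-SVP (with p functions on hydrogen) in a conductor-like polarizable continuum model of acetonitrile wherever nothing else is named, with each barrier counted from the complex of the two partners; the geometries were optimised in that medium too. The bond orders are of Wiberg's kind, in the IAO basis and the charges are IAO charges.

In the calculation, the atoms to watch are N5, C1 and Br3: 5% into the stretch of the path in which the bonds change, the electronic energy at B3LYP-D3(BJ)/ma-def2-SVP (with p functions on hydrogen) in a conductor-like polarizable continuum model of acetonitrile stands at 5.4 kcal/mol above the complex of the two partners; N5-C1 is 2.54 Å long (bond order 0.05), C1-Br3 is 2.05 Å long (0.88).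

Where does the transition state lie? The transition state lies at 46% of the stretch of the path in which the bonds change. The blind forecast that the transition state would be central holds: judged by how far the bond changes have come at the transition state, 43% on average (under 40% early, over 60% late), the transition state is central; the per cent of the stretch says where it lies on the way, which is another measure.

How high does it stand? The calculation gives a barrier in electronic energy above the complex of the two partners at ωB97M-V/def2-TZVP//B3LYP-D3(BJ)/ma-def2-SVP (with p functions on hydrogen) in a conductor-like polarizable continuum model of acetonitrile that comes to 22.1 kcal/mol, beside a barrier in electronic energy above the complex of the two partners at B3LYP-D3(BJ)/ma-def2-SVP (with p functions on hydrogen) in a conductor-like polarizable continuum model of acetonitrile that comes to 14.9 kcal/mol. The blind forecast of 18.0 kcal/mol for the barrier in electronic energy above the complex of the two partners at B3LYP-D3(BJ)/ma-def2-SVP (with p functions on hydrogen) in a conductor-like polarizable continuum model of acetonitrile lies 3.1 kcal/mol over the calculated value.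

On the sequence of the two bonds, the blind forecast that C1-Br3 would change before N5-C1 along the path has the numbers leaning in its favour: the bond orders put C1-Br3 ahead, though not by enough on every measure for a firm call. The forecast that the path would run in one stage holds: along the path the bonds change in one stage.

Beyond the transition state the bonds to watch are still N5-C1 and C1-Br3: 73% into the stretch of the path in which the bonds change, the electronic energy at B3LYP-D3(BJ)/ma-def2-SVP (with p functions on hydrogen) in a conductor-like polarizable continuum model of acetonitrile stands at 7.4 kcal/mol above the complex of the two partners; N5-C1 is 1.86 Å long (bond order 0.65), C1-Br3 is 2.70 Å long (0.18). At 73% of that stretch the path is not yet at its end: the energy there lies 25.0 kcal/mol above the minimum at the product end of the path. The calculation finds a reaction energy in electronic energy between the minima at the two ends of the path at B3LYP-D3(BJ)/ma-def2-SVP (with p functions on hydrogen) in a conductor-like polarizable continuum model of acetonitrile that comes to -17.6 kcal/mol.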